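`C[B:2](C)[CH2:9]/[CH:8]=[CH:7]/C(F)(F)F`

On the boron atom B2 of `C[B:2](C)[CH2:9]/[CH:8]=[CH:7]/C(F)(F)F` sit two methyl groups, and its third bond runs to the methylene carbon C9. C9 is joined to C8, a carbon with one hydrogen, and C8 is joined by a double bond, drawn trans, to C7, which bears one hydrogen and the trifluoromethyl group. The step as a whole is drawn as `C[B:2](C)[CH2:9]/[CH:8]=[CH:7]/C(F)(F)F>>C[B:2](C)[C@H:7](C(F)(F)F)[CH:8]=[CH2:9]`. As drawn, from left to right, this step is a 1,3-borotropic shift of an allylboron compound.

Reactant and product are neutral isomers, with no formal charge on any atom in either drawing. Boron exchanges one carbon partner for another: the bond B2-C9 breaks and a new bond B2-C7 forms. Along the three-carbon chain, C9-C8 rises to a double bond and C8-C7 drops to a single bond. The two methyl groups stay on B2, which has three carbon neighbours on each side of the arrow. The trifluoromethyl group stays on C7, and C7, C8 and C9 each keep their count of hydrogens, so no bond to hydrogen or fluorine is among the changes. What is new in `C[B:2](C)[C@H:7](C(F)(F)F)[CH:8]=[CH2:9]` is a terminal double bond between C8 and C9, with C9 now bearing two hydrogens and no boron. C7 now bears boron, hydrogen, the trifluoromethyl group and C8, four different substituents. That makes C7 a stereocentre, where the reactant has none, and the drawing gives it one configuration.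

On geometries from B3LYP-D3(BJ)/def2-SVP throughout: electronic energies in the gas phase, with barriers from the reactant at its lowest located minimum. This step's barrier reads 16.6 kcal/mol at B3LYP/def2-SVP and 14.4 kcal/mol at B3LYP-D3(BJ)/def2-SVP, a move by -2.2 kcal/mol. Over 47 steps of the class, computed alike, that change has a median of -2.5 kcal/mol; its middle eight tenths run from -3.0 kcal/mol to -1.5 kcal/mol: this step lies inside that span. A next step of this class computed alike: its barrier at B3LYP/def2-SVP plus the class's median, give or take 1.0 kcal/mol, is what to expect at B3LYP-D3(BJ)/def2-SVP: it held in eight of ten or more of these steps. This step's own sum, 14.1 kcal/mol, misses its barrier at B3LYP-D3(BJ)/def2-SVP by 0.3 kcal/mol: within the allowance.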